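Reading the groups on the reacting atoms straight off the drawing: `CCC(=O)[N-:6][N+:2](C)=[CH2:9].C1CC1[C:7]#[CH:8]>>CCC(=O)[N:6]1[N:2](C)[CH2:9][CH:8]=[C:7]1C1CC1`.

As drawn, from left to right, this step is a 1,3-dipolar cycloaddition of an azomethine imine to an alkyne.

In the azomethine imine, N6 carries the formal negative charge and a propanoyl group, with its carbonyl carbon bonded directly to N6. Next to it, N2 carries the formal positive charge and a methyl group, and it is double-bonded to C9, a methylene end with two hydrogens and no other substituent. The alkyne is terminal: C8 bears one hydrogen, and C7 bears a cyclopropyl group. Two bonds form. C9-C8 joins the methylene end to the hydrogen-bearing alkyne carbon, and N6-C7 joins the acylated nitrogen to the cyclopropyl-bearing carbon. C9-N2 drops to a single bond, and C8-C7 drops to a double bond. New in the product is a neutral five-membered ring of N6, N2, C9, C8 and C7, in which C9 is now a ring methylene and C7 and C8 are the alkene carbons, with the cyclopropyl group on C7 right beside the acylated N6.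

Counted from the separated molecules: electronic energies, gas phase, geometries from B3LYP-D3(BJ)/def2-SVP throughout.

The barrier of this step: 14.3 kcal/mol at M06-2X/def2-TZVP; 13.3 kcal/mol at ωB97M-V/def2-TZVP; the move, -1.0 kcal/mol.

Of its class 392 steps are computed alike: for them that move has a median of -1.1 kcal/mol, and eight of ten lie between -1.6 kcal/mol and -0.5 kcal/mol: this step lies inside that span.

For a next step computed alike expect the barrier at ωB97M-V/def2-TZVP within 0.6 kcal/mol of its barrier at M06-2X/def2-TZVP plus the class's median: the sum lay that near in eight of ten or more of the steps counted.

Taken as it is, this step's barrier at M06-2X/def2-TZVP misses the one at ωB97M-V/def2-TZVP by 1.0 kcal/mol; adding the median gives 13.2 kcal/mol and leaves 0.1 kcal/mol: within the allowance.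

The 392 steps counted include this step.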